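`C1CC1[NH2+:8][BH3-:9].COC[N:5]=[CH2:3]>>C1CC1[NH:8][BH2:9].COC[NH:5][CH3:3]`

`C1CC1[NH2+:8][BH3-:9].CC(C)[N:5]=[CH2:3]>>C1CC1[NH:8][BH2:9].CC(C)[NH:5][CH3:3]`

Read from left to right, both reactions drawn here are of one class: each is a transfer of two hydrogens from an amine borane to an imine.

Both reactions share one amine borane, cyclopropylamine borane, and one reacting unit in the partner, an imine with a methylene end. In the amine borane, N8 bears the cyclopropyl ring and two hydrogens, one of them H8; it is bonded to B9, which bears three hydrogens, one of them H9. As drawn, N8 carries a formal positive charge and B9 a formal negative charge. In the imine, C3 is the methylene carbon, doubly bonded to N5. Two bonds form, H8-N5 and H9-C3, and two break, H8-N8 and B9-H9. C3-N5 drops to a single bond. The one group that differs stands on N5, an atom that gains a bond in the reaction: in the methoxymethyl member N5 carries a methylene carbon linked through an ether oxygen to a methyl group, and in the isopropyl member it carries a carbon bearing two methyl groups. The products are a neutral aminoborane, with N8 holding one hydrogen and B9 two, and a secondary amine in which N5 holds the former H8, the methyl group formed from C3, and its original group.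

The two barriers have the same kind of zero: the separated molecules; no lower barrier is named where the two lie within 1.0 kcal/mol; the numbers compared are barriers at B3LYP-D3(BJ)/def2-SVP in the gas phase; one set of geometries, from B3LYP-D3(BJ)/def2-SVP, serves both kinds of energy, and the harmonic frequencies come from there too; a free energy here means 298.15 K and an ideal gas at 1 atm for every molecule; two freely moving molecules have become one body at the saddle point, which trades translation and rotation for vibration, and the free energy counts this trade where the electronic energy does not.

The barriers in electronic energy are 2.1 kcal/mol for the methoxymethyl member and 4.7 kcal/mol for the isopropyl member: the two lie 2.6 kcal/mol apart, and the methoxymethyl member has the lower barrier.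

The methoxymethyl member's barrier stands at 12.7 kcal/mol and the isopropyl member's at 15.0 kcal/mol in free energy: the methoxymethyl member has the lower barrier, by 2.3 kcal/mol.

Between electronic energy and free energy the two barriers move by +10.6 kcal/mol (the methoxymethyl member) and +10.3 kcal/mol (the isopropyl member); the gap between the two, counted as the isopropyl member's barrier less the methoxymethyl member's, changes from +2.6 kcal/mol to +2.3 kcal/mol, by 0.3 kcal/mol.

Over 77 counted pairs, made of 79 reactions of this class, a gap moves by 0.6 kcal/mol in the median where a barrier moves by 10.5 kcal/mol (sizes alone), and by 1.1 kcal/mol or less in eight pairs of ten; of the 45 pairs whose gap is called in electronic energy, the order in free energy is the same in 33, the reverse in none and too close to call in 12; this pair is one of those counted.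

Should a further pair of this class come up, the gap in electronic energy stands for the gap in free energy, give or take 1.1 kcal/mol in eight cases of ten; against a gap's 0.6 kcal/mol, a barrier's own median move is 10.5 kcal/mol: twice as much or more; the 1.1 kcal/mol comes from the spread of the gaps' moves and says nothing of the error of the harmonic treatment.

The gap of this pair moves by 0.3 kcal/mol, which lies within the 1.1 kcal/mol that covers eight cases of ten; the pair's order holds: the methoxymethyl member has the lower barrier in electronic energy and in free energy.

How often such an estimate holds was counted on some computed cases of the class; for further cases it may hold less often.

On the same geometries the more reliable ωB97M-V/def2-TZVP gives electronic barriers of 10.2 kcal/mol for the methoxymethyl member and 13.1 kcal/mol for the isopropyl member.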